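Student: If this aldehyde gives off carbon monoxide in a single step, where does the hydrogen go, and how does the path look on the way?

Start with the drawing, `C[C@H:1]([C:4]#[N:8])[CH:9]=[O:5]`. C1 is a stereocentre with four different neighbours: a methyl group, a hydrogen, the cyano group made of C4 and N8, and the aldehyde group, whose carbon C9 bears H9 and the oxygen O5. The products are `[O+:5]#[C-:9]` and `C[CH:1]=[C:4]=[NH:8]`. Comparing the two sides tells you what must happen. C1-C9 breaks, which frees the aldehyde carbon with its oxygen. C9-H9 breaks as well, and N8-H9 forms, so the hydrogen ends up on the nitrogen of the former cyano group. The atoms H9, C9, C1, C4 and N8 make up a ring of five in the transition state.

What would one expect with nothing but these structures to go on? The forecaster reasoned that the linear cyano group would have to give way to bring N8 near H9. It thought the nitrogen a reluctant taker of hydrogen, and it judged that the products would lie above the reactant. The forecaster concluded that the barrier should be high. On the sequence, the forecaster argued that stretching of the bond from C1 to C9 would put negative charge on C1 and pass it on to N8. Only then, the forecaster thought, would N8 be basic enough to pull H9 away. It therefore expected the path to run as carbon-carbon loosening and then hydrogen migration, with the transition state roughly midway.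

Now walk along the path. Two conventions are needed: energies are given in electronic energy at B3LYP-D3(BJ)/def2-SVP in the gas phase, unless something else is named, and a barrier is counted from the minimum at the reactant end of the path, and by bond order is meant the Wiberg bond order in the IAO basis.

Look at the start of the stretch and ask how distant H9 still is from N8, and how the two bonds at C9 stand. The calculation gives that 1% into the stretch of the path in which the bonds change, the electronic energy at B3LYP-D3(BJ)/def2-SVP in the gas phase stands at 19.8 kcal/mol above the minimum at the reactant end of the path; N8-H9 is 2.14 Å long (bond order 0.01), C9-H9 is 1.12 Å long (0.89), C1-C9 is 1.71 Å long (0.82).

Next look near the middle, where the place of H9 between C9 and N8 is the thing to watch, along with the distance from C1 to C9. There, by the calculation, 49% into that stretch the energy stands at 48.8 kcal/mol; N8-H9 is 1.47 Å long (bond order 0.24), C9-H9 is 1.29 Å long (0.63), C1-C9 is 2.18 Å long (0.44).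

Where on this stretch is the top? By the calculation, the transition state comes at 53% of the stretch of the path in which the bonds change. For the two bonds to the hydrogen, at the transition state, C9-H9 and N8-H9 are about equally far along. On the position of the top, the blind forecast that the transition state would be central holds: judged by how far the bond changes have come, the transition state is central.

How high is the top? The calculation gives a 50.6 kcal/mol barrier in electronic energy above the minimum at the reactant end of the path at B3LYP-D3(BJ)/def2-SVP in the gas phase. On the same geometries the second method gives a 53.6 kcal/mol barrier in electronic energy above the minimum at the reactant end of the path at ωB97M-V/def2-TZVP//B3LYP-D3(BJ)/def2-SVP in the gas phase. On the height, the blind forecast of 58.0 kcal/mol for the barrier in electronic energy above the minimum at the reactant end of the path at B3LYP-D3(BJ)/def2-SVP in the gas phase came out 7.4 kcal/mol too high.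

Do the three bonds change one by one? The calculation marks a midpoint for each. For the carbon-carbon bond, C1-C9 is half changed at 47% of the stretch of the path in which the bonds change. For the hydrogen, C9-H9 is half changed at 53% of that stretch, and N8-H9 is half changed at 54% of that stretch. On the sequence, the blind forecast that C1-C9 would change before N8-H9 along the path has the numbers leaning in its favour: they put C1-C9 ahead, though not by enough on every measure for a firm call. On the form of the path, the forecast that the path would run in two stages does not hold: along the path the bonds change in one stage.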